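The diene `C[C:5]1=[CH:9][CH:2]=[CH:6]C1` is a five-membered ring whose diene carbons run C5, C9, C2, C6; C5 bears a methyl group, C6 bears only hydrogen, and one ring methylene links the two ends. The partner `[CH2:4]=[CH:1]C#N` has its cyano group on C1, while C4 is a methylene end. In the labelled reaction `C[C:5]1=[CH:9][CH:2]=[CH:6]C1.N#C[CH:1]=[CH2:4]>>C[C@@:5]12C[C@@H:6]([CH:2]=[CH:9]1)[C@H:1](C#N)[CH2:4]2` the bonds C5-C4 and C6-C1 form. C5-C9, C2-C6 and C4-C1 each drop to a single bond, and C9-C2 rises to a double bond. The reacting atoms form a ring of six at the exo transition state, and C5 ends as a bridgehead carbon without hydrogen.

The forecaster reasoned that the ring keeps the diene in the shape needed for the addition, so that no conformational price should be paid. It reasoned that the cyano group draws electron density out of the alkene and that the methyl group feeds density into the diene. The forecaster thought that making a bond at the carbon that becomes quaternary would cost something. It judged the pairing of the cyano-bearing carbon with the unsubstituted terminus to be the less suited match, so the barrier was expected to lie somewhat above that of the parent diene. Exchanging two pi bonds for two sigma bonds should release much energy, in the forecaster's view.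

For all energies below, the level is ωB97M-V/def2-TZVP//B3LYP-D3(BJ)/def2-SVP in the gas phase and the energies are given in electronic energy, unless something else is named; a barrier is counted from the separated molecules. The saddle point stands as a 13.7 kcal/mol barrier in electronic energy above the separated molecules at ωB97M-V/def2-TZVP//B3LYP-D3(BJ)/def2-SVP in the gas phase. On this quantity, the blind forecast of 16.0 kcal/mol for the barrier in electronic energy above the separated molecules at ωB97M-V/def2-TZVP//B3LYP-D3(BJ)/def2-SVP in the gas phase was 2.3 kcal/mol too high. The bicyclic product `C[C@]12C=C[C@H](C1)[C@H](C#N)C2` comes with a -31.7 kcal/mol reaction energy in electronic energy between the separate, relaxed molecules of the two sides at ωB97M-V/def2-TZVP//B3LYP-D3(BJ)/def2-SVP in the gas phase. The blind forecast of -32.0 kcal/mol for the reaction energy in electronic energy between the separate, relaxed molecules of the two sides at ωB97M-V/def2-TZVP//B3LYP-D3(BJ)/def2-SVP in the gas phase was 0.3 kcal/mol too low, which counts as a hit.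

The same saddle point carries other numbers once the kind of energy changes. With vibrational zero-point terms the calculation gives a 15.9 kcal/mol barrier in electronic energy with zero-point energy above the separated molecules at ωB97M-V/def2-TZVP//B3LYP-D3(BJ)/def2-SVP in the gas phase. The enthalpy of activation is the difference in enthalpy between the transition state and its starting point, that is, the electronic difference with zero-point and thermal terms added. Here it amounts to a 14.9 kcal/mol barrier in enthalpy above the separated molecules at ωB97M-V/def2-TZVP//B3LYP-D3(BJ)/def2-SVP in the gas phase. The free energy follows as a 28.9 kcal/mol barrier in free energy (harmonic, 1 atm) above the separated molecules at ωB97M-V/def2-TZVP//B3LYP-D3(BJ)/def2-SVP in the gas phase. Treating the low modes differently leaves a 29.1 kcal/mol barrier in free energy (low modes after Grimme, 1 atm) above the separated molecules at ωB97M-V/def2-TZVP//B3LYP-D3(BJ)/def2-SVP in the gas phase. Changing the standard state yields a 27.0 kcal/mol barrier in free energy (harmonic, 1 M) above the separated molecules at ωB97M-V/def2-TZVP//B3LYP-D3(BJ)/def2-SVP in the gas phase.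

The remaining choice is the starting point of the count. The two molecules form a complex on the way to the saddle point, and from there the climb is an 18.0 kcal/mol barrier in electronic energy above the complex of the two partners at ωB97M-V/def2-TZVP//B3LYP-D3(BJ)/def2-SVP in the gas phase. In free energy the corresponding value is a 22.5 kcal/mol barrier in free energy (harmonic, 1 M) above the complex of the two partners at ωB97M-V/def2-TZVP//B3LYP-D3(BJ)/def2-SVP in the gas phase.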